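How high is the barrier on each of the four paths by which `C=C/C=C/F` can add to `CC(=O)/C=C/Cl`, and does any one of them stand clear of the rest?

Begin with the atoms. In the diene `F/[CH:6]=[CH:8]/[CH:9]=[CH2:3]`, C3 is the methylene end and C6 is the end that carries fluorine, with C8 and C9 between them. In the other molecule, `CC(=O)/[CH:2]=[CH:7]/Cl`, C2 carries the acetyl group and C7 carries chlorine, and these two carbons are joined by a double bond. Each end of the diene has to bond to one carbon of that double bond, and there are two ways to pair them. In the meta pairing, C3-C2 forms and C6-C7 forms. In the ortho pairing, C3-C7 forms and C6-C2 forms. Whichever pairing is taken, C9-C8 rises to a double bond, C3-C9, C8-C6 and C2-C7 drop to a single bond, and the reacting atoms form a ring of six atoms at the transition state.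

Each pairing then divides by name into exo and endo, and the paths of one pairing make the same bonds. The exo meta path ends in `CC(=O)[C@H]1CC=C[C@H](F)[C@@H]1Cl`, the endo ortho path in `CC(=O)[C@@H]1[C@H](F)C=CC[C@H]1Cl`, the exo ortho path in `CC(=O)[C@H]1[C@H](F)C=CC[C@@H]1Cl` and the endo meta path in `CC(=O)[C@H]1CC=C[C@@H](F)[C@@H]1Cl`. How far have the new bonds come at each transition state? How high is each barrier? How do the four transition states compare?

The bond orders are of Wiberg's kind, in the IAO basis, at B3LYP-D3(BJ)/def2-SVP. For the heights, energies are given in electronic energy at ωB97M-V/def2-TZVP//B3LYP-D3(BJ)/def2-SVP in the gas phase, unless something else is named, and a barrier is counted from the separated molecules.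

Take the exo meta path to its saddle point. C3-C2 has covered 31% of the way to its product bond order at the transition state of the exo meta path, and C6-C7 has covered 40% of the way to its product bond order. The two forming bonds have made 35% of their change in bond order on average. The calculation gives a 17.5 kcal/mol barrier in electronic energy above the separated molecules at ωB97M-V/def2-TZVP//B3LYP-D3(BJ)/def2-SVP in the gas phase on the exo meta path.

Turn now to the endo ortho path, where the new bonds are C3-C7 and C6-C2. C3-C7 has covered 44% of the way to its product bond order at the transition state of the endo ortho path, and C6-C2 has covered 24% of the way to its product bond order. Set side by side, at the transition state of the endo ortho path, C6-C2 is less advanced than C3-C7. The two forming bonds have made 34% of their change in bond order on average at the transition state of the endo ortho path. This saddle point comes with a 16.2 kcal/mol barrier in electronic energy above the separated molecules at ωB97M-V/def2-TZVP//B3LYP-D3(BJ)/def2-SVP in the gas phase on the endo ortho path.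

The exo ortho path makes the same two bonds. C3-C7 has covered 42% of the way to its product bond order at the transition state of the exo ortho path, and C6-C2 has covered 26% of the way to its product bond order. Once again the two bonds can be compared: C3-C7 is further along than C6-C2 at the transition state of the exo ortho path. The two forming bonds have made 34% of their change in bond order on average at the transition state of the exo ortho path. Its saddle point has a 16.7 kcal/mol barrier in electronic energy above the separated molecules at ωB97M-V/def2-TZVP//B3LYP-D3(BJ)/def2-SVP in the gas phase on the exo ortho path.

Back in the meta pairing, the endo meta path makes C3-C2 and C6-C7. C3-C2 has covered 30% of the way to its product bond order at the transition state of the endo meta path, and C6-C7 has covered 40% of the way to its product bond order. The two forming bonds have made 35% of their change in bond order on average. In the calculation, this path has a 17.5 kcal/mol barrier in electronic energy above the separated molecules at ωB97M-V/def2-TZVP//B3LYP-D3(BJ)/def2-SVP in the gas phase on the endo meta path.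

Now the verdict, starting with the two ortho paths. The barrier in electronic energy above the separated molecules at ωB97M-V/def2-TZVP//B3LYP-D3(BJ)/def2-SVP in the gas phase of the exo ortho path and that of the endo ortho path lie 0.5 kcal/mol apart, which counts as about the same. The endo ortho path and the exo ortho path lie too close to name a winner. Next, the meta paths are set beside the endo ortho path. Going from the endo ortho path to the endo meta path raises the barrier in electronic energy above the separated molecules at ωB97M-V/def2-TZVP//B3LYP-D3(BJ)/def2-SVP in the gas phase by 1.3 kcal/mol, from 16.2 kcal/mol to 17.5 kcal/mol. Going from the endo ortho path to the exo meta path raises the barrier in electronic energy above the separated molecules at ωB97M-V/def2-TZVP//B3LYP-D3(BJ)/def2-SVP in the gas phase by 1.3 kcal/mol, from 16.2 kcal/mol to 17.5 kcal/mol. Within the meta pairing, the barrier in electronic energy above the separated molecules at ωB97M-V/def2-TZVP//B3LYP-D3(BJ)/def2-SVP in the gas phase on the endo meta path, 17.5 kcal/mol, and that on the exo meta path, 17.5 kcal/mol, are about the same. Over all four paths, the barriers span a range of 1.3 kcal/mol between the lowest and the highest value of the barrier in electronic energy above the separated molecules at ωB97M-V/def2-TZVP//B3LYP-D3(BJ)/def2-SVP in the gas phase in the series.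

Where do the four transition states stand on their paths? The transition state is early in all four paths. And how evenly do the new bonds form on each path? In rising order of the synchronicity at the transition state: the endo ortho path, 0.72, and the exo ortho path, 0.75, about the same; the endo meta path, 0.86, and the exo meta path, 0.87, about the same. What of the products at the end of the four paths? In rising order of the reaction energy in electronic energy between the separate, relaxed molecules of the two sides at ωB97M-V/def2-TZVP//B3LYP-D3(BJ)/def2-SVP in the gas phase: the exo ortho path, -49.4 kcal/mol; the exo meta path, -47.7 kcal/mol, and the endo meta path, -47.6 kcal/mol, and the endo ortho path, -47.2 kcal/mol, about the same.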